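The bonds to be made and broken can be read from `O=[C:5]=[C:2](F)F.C[Si](C)(C)[C:1]#[CH:7]>>C[Si](C)(C)[C:1]1=[CH:7][C:5](=O)[C:2]1(F)F`. C2-C1 and C5-C7 are the two bonds that form, and each joins a carbon of one molecule to a carbon of the other. The drawing shows no bond that breaks outright. Instead, two multiple bonds give up part of their order: C2-C5, double in the ketene, drops to a single bond, and C7-C1, triple in the alkyne, is a double bond in the product.

What does each partner bring? The ketene `O=[C:5]=[C:2](F)F` is a short chain of oxygen, C5 and C2, with a double bond on each side of C5. C5 carries nothing beyond these two neighbours. C2 carries two fluorine atoms.

The alkyne `[CH:7]#[C:1][Si](C)(C)C` has a triple bond between C1 and C7. C7 is the terminal carbon and carries one hydrogen. C1 carries the trimethylsilyl group, a silicon atom with three methyl groups on it.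

What does the product look like? The molecule `C[Si](C)(C)[C:1]1=[CH:7][C:5](=O)[C:2]1(F)F` holds a ring of four carbon atoms. Going round that ring, the atoms are C1, C7, C5 and C2.

The step drawn here, read from left to right, is a [2+2] cycloaddition of a ketene with an alkyne to a cyclobutenone.

Which end of the alkyne meets which end of the ketene? As drawn, the silyl-bearing carbon C1 bonds to the difluorinated carbon C2, and the hydrogen-bearing carbon C7 bonds to the carbonyl carbon C5. The two fluorine atoms and the trimethylsilyl group therefore stand on neighbouring ring atoms, joined through C2-C1. The hydrogen on C7 stands beside the carbonyl group, joined through C5-C7.

What does each ring atom carry in the product? C5 keeps its oxygen as a ketone carbonyl group, and it now lies between C2 and C7. C2 keeps both fluorine atoms and is a saturated ring carbon between C5 and C1. C1 and C7 are the two ends of the ring's double bond. C1 keeps its silicon substituent, and C7 keeps its hydrogen. All the atoms of both partners are found in the one product, and nothing is lost along the way.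

Energies are electronic, at B3LYP-D3(BJ)/def2-SVP in the gas phase, counted from the complex of the two partners; how far a bond has come means the share made of its change in Wiberg bond order between the path's two ends. The step has a barrier of 5.8 kcal/mol and a reaction energy of -62.7 kcal/mol. The saddle point in numbers: C2-C1 2.76 Å (bond order 0.08) and C5-C7 1.99 Å (bond order 0.33). On the mean the two forming bonds have come 20% of their way at the saddle point; the 54 steps of its class computed alike show a median of 36%, eight of ten between 22% and 46%: this step lies under the lower end of that span. Of these steps the half with a reaction energy of -40.7 kcal/mol or under has its saddle points at a median of 29%, the other half at 44%: in this class the bonds have come less far at the saddle points of the more downhill steps; this step is of the more downhill half. Three classes computed alike, in the order of their median reaction energies, each with that median and with the median of how far the bonds have come at its saddle points: this step's class, 54 steps: -40.7 kcal/mol, 36%; a 1,3-dipolar cycloaddition of a nitrile sulfide to a carbonyl group, 66 steps: -23.5 kcal/mol, 32%; a selenoxide syn elimination, 78 steps: -6.5 kcal/mol, 46%. In 0 of every 100 steps of this step's class the bond that stands in C2-C1's place is further along at the saddle point than the one in C5-C7's, in 98 the other way round; in 2 the two are level or no call can be made; in this step C5-C7 is the further along. Within 14 points of the median of this step's class: there lie eight of ten or more of its steps, and so much a next step of the class has to allow for; less far the more downhill that next step is. At the more reliable ωB97M-V/def2-TZVP the median reaction energy for the 1,3-dipolar cycloaddition of a nitrile sulfide to a carbonyl group would be about -36 kcal/mol in place of -23.5 kcal/mol.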